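What sits on the reacting atoms, as drawn: `CO[C:7](C)=[C:4]=O.C[C:9]1=[CH:5]C1>>CO[C@@:7]1(C)[C:4](=O)[C@H:5]2C[C@@:9]12C`. The step drawn here, read from left to right, is a [2+2] cycloaddition of a ketene with an alkene to a cyclobutanone. The ketene `CO[C:7](C)=[C:4]=O` carries a methoxy group and a methyl group on C7, which is double-bonded to C4, and C4 also holds the ketene oxygen by a double bond. The alkene `C[C:9]1=[CH:5]C1` is a three-membered ring: C5 and C9 are joined by the ring double bond, and a methylene carbon links the two. C9 bears a methyl group and C5 a hydrogen. Two bonds form, C7-C9 and C4-C5. The C7-C4 bond drops to a single bond, and so does the C5-C9 bond. In the product, a new four-membered ring of C7, C4, C5 and C9 shares the C5-C9 bond with the three-membered ring. C4 is the ring carbonyl carbon, C7 a saturated ring carbon bearing methoxy and methyl, C5 a ring-fusion carbon bearing hydrogen, and C9 a ring-fusion carbon bearing methyl. In the steps of this class two molecules meet at the saddle point; either barrier is a height above the separated molecules; energies, harmonic frequencies and geometries are from B3LYP-D3(BJ)/def2-SVP, gas phase. The energy that vibrations keep at absolute zero, the zero-point energy, differs between starting point and saddle point: that difference is added to the electronic barrier. +1.0 kcal/mol: that is the correction of this step, whose barrier is 8.9 kcal/mol in electronic energy and 9.9 kcal/mol with zero-point energy. +1.4 kcal/mol is the median correction over 80 of the class's steps, and +0.9 kcal/mol to +1.9 kcal/mol holds four in five of them; the step told here lies inside that range. The rule to carry over: electronic barrier plus 1.4 kcal/mol gives the barrier with zero-point energy, within 0.5 kcal/mol for at least four in five counted steps. This step's own sum, 10.3 kcal/mol, misses the computed 9.9 kcal/mol by 0.4 kcal/mol: inside the margin.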